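Which of the two new carbon-carbon bonds is the shorter at the transition state of this step, and how high is its barrier? The reaction as drawn is `C(C)N1C=CC=C2C(=O)N[C@@H](N=C21)NC(=O)c1ccc(cc1)-[c:5]1[n:11][n:7][c:1]([n:4][n:9]1)C.[CH:6](=[CH2:8])OC>>C1=CC=C2C(=N[C@@H](NC(=O)c3ccc(cc3)[C@@:5]34[CH2:8][C@H:6](OC)[C@@:1]([N:4]=[N:9]3)([N:7]=[N:11]4)C)NC2=O)N1CC`. The reaction is a cycloaddition of an alkene to a tetrazine, as far as the bicycle that still holds nitrogen.

The substrate holds a six-membered ring of four nitrogen atoms and two carbon atoms. Of those carbons, C5 carries a benzene ring, and the para position of that benzene ring carries the amide; C1 carries a methyl group. In the methyl vinyl ether, C6 carries the methoxy group and C8 is the methylene end. Two bonds form: C5-C8 and C1-C6. The carbon with the benzene ring meets the methylene end, and the carbon with the methyl group meets the carbon with the methoxy group. C8-C6 becomes single. In the ring, C5-N9, C5-N11, N4-C1 and C1-N7 drop to single bonds, and N9-N4 and N7-N11 rise to double bonds. Both geometries and energies come from OrbMol v2, which is a neural network potential. The potential stands in for ωB97M-V/def2-TZVPD. Energies and geometries both include a correction from a small network trained on similar steps at the potential's target DFT level.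

Do the unlike groups at the two ends show up in the lengths of the two new bonds? C5-C8 at the transition state, 2.00 Å, is shorter than C1-C6, 2.20 Å. The product has C5-C8 measuring 1.55 Å at the end of the path and C1-C6 at 1.56 Å at the path's end.

What do the bonds look like in terms of bond order? Here, bond orders (Wiberg) and charges were taken from GFN2-xTB. The transition state has C5-C8 with a bond order of 0.41 in the transition structure and C1-C6 with a bond order of 0.26. The alkene unit shows C8-C6 with a bond order of 1.43. Around C5 the ring shows C5-N9 with a bond order of 1.18 and C5-N11 with a bond order of 1.19. Around C1 it shows N4-C1 with a bond order of 1.24 and C1-N7 with a bond order of 1.24. Between the nitrogen atoms stand N9-N4 with a bond order of 1.56 and N7-N11 with a bond order of 1.54.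

Which partner gives up electrons? The methyl vinyl ether has given up electron density at the saddle point, and the substrate has taken up electron density at the saddle point.

Now the height of the step. For the energies, values are gas-phase electronic energy, measured from the partners' complex. The computation returns a barrier that comes to 22.0 kcal/mol. And how does the product compare with the reactants? The step comes out with a -10.3 kcal/mol reaction energy from start to end of the path. Only one starting conformer and arrangement of the partners was followed.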